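Start with what the drawing shows. In `c1cc([C@H:5]([CH:1]=[CH2:4])[O:3][C:2]#[N:6])co1` the carbon C5 carries three groups: a furan ring attached through its own ring carbon, a vinyl group made of C1 and C4, and a cyanate group bound through oxygen O3. The cyanate continues from O3 to carbon C2 and ends at nitrogen N6, drawn with a triple bond between C2 and N6. C4 is the terminal methylene end of the vinyl group. The product `c1cc(/[CH:5]=[CH:1]/[CH2:4][N:6]=[C:2]=[O:3])co1` has the same atoms connected differently: N6 now sits on C4, the double bond lies between C5 and C1 next to the furan ring, and the heteroatom chain is drawn as an isocyanate.

Reading the two drawings against each other gives the list of changes. N6-C4 forms. O3-C5 breaks. C5-C1 rises to a double bond, and C1-C4 drops to a single bond. Within the heteroatom chain, C2-O3 rises to a double bond, while the triple bond of N6-C2 is drawn as a double bond in the product. Counting round C5, C1, C4, N6, C2 and O3, the reacting atoms form a ring of six atoms at the transition state.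

Three questions are open. How high is the barrier? Where on the path does the transition state lie? And do the breaking of the bond at oxygen and the making of the bond at nitrogen go together, or one after the other?

Two conventions are needed to follow the path. On the energies, the level is B3LYP-D3(BJ)/def2-SVP in the gas phase and the energies are given in electronic energy, unless something else is named; a barrier is counted from the minimum at the reactant end of the path. On the bonds, by bond order is meant the Wiberg bond order in the IAO basis, by charge the IAO charge.

The place to look at the reactant end is the distance between the nitrogen terminus and the methylene end, and beside it the bond from oxygen to the carbon next to the furan ring: at 2% of the stretch of the path in which the bonds change the electronic energy at B3LYP-D3(BJ)/def2-SVP in the gas phase is 4.4 kcal/mol above the minimum at the reactant end of the path, with N6-C4 at 2.97 Å (bond order 0.02), O3-C5 at 1.58 Å (0.73).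

The next thing to locate is the top of the path. The calculation finds that the transition state lies at 29% of the stretch of the path in which the bonds change. The climb to it comes out as a barrier of 8.7 kcal/mol in electronic energy above the minimum at the reactant end of the path at B3LYP-D3(BJ)/def2-SVP in the gas phase. Recomputing the energy on the same geometries gives a barrier of 14.7 kcal/mol in electronic energy above the minimum at the reactant end of the path at ωB97M-V/def2-TZVP//B3LYP-D3(BJ)/def2-SVP in the gas phase.

Beyond the top, the same two contacts are worth a second look, the one at nitrogen and the one at oxygen, with their bond orders side by side: at 49% of the stretch of the path in which the bonds change the electronic energy at B3LYP-D3(BJ)/def2-SVP in the gas phase is 6.7 kcal/mol above the minimum at the reactant end of the path, with N6-C4 at 2.38 Å (bond order 0.24), O3-C5 at 2.28 Å (0.17).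

That leaves the question of sequence, and the computed bond orders settle it: along the path N6-C4 lags behind O3-C5.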